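Student: When people quote "the barrier" of a reaction, which number do they mean, given that one saddle point seems to carry several?

Tutor: Take a real case and begin with the drawing: `COC(=O)[c:4]1c(=O)o[cH:5][cH:9][cH:3]1.CS[C:7](C)=[CH2:6]>>COC(=O)[C@:4]12C(=O)O[C@H:5]([CH:9]=[CH:3]1)[C@@:7](C)(SC)[CH2:6]2`. C4 carries the ester group and stands next to the ring carbonyl, C5 is bonded to the ring oxygen, C7 carries a methyl group and the methylthio group, and C6 is a methylene end. Two bonds form, C4-C6 and C5-C7. C6-C7 drops to a single bond, C4-C3 and C9-C5 each drop to a single bond, and C3-C9 rises to a double bond. The step drawn here, read from left to right, is a Diels-Alder reaction of a 2-pyrone with an alkene.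

Now your question can be put in a sharper form. How high is the climb to the saddle point? Which kind of energy is that height written in? And from which starting point is it measured? We fix a convention to begin with: energies are given in electronic energy at ωB97M-V/def2-TZVP//B3LYP-D3(BJ)/def2-SVP in the gas phase, unless something else is named, and a barrier is counted from the separated molecules. In that convention the step has a barrier in electronic energy above the separated molecules at ωB97M-V/def2-TZVP//B3LYP-D3(BJ)/def2-SVP in the gas phase that comes to 22.2 kcal/mol.

Let us walk through the kinds of energy one at a time, keeping the same saddle point and the same separated molecules as the zero. Zero-point energy comes in first, and with it the step shows a barrier in electronic energy with zero-point energy above the separated molecules at ωB97M-V/def2-TZVP//B3LYP-D3(BJ)/def2-SVP in the gas phase that comes to 23.7 kcal/mol. The next stop is enthalpy, where we find a barrier in enthalpy above the separated molecules at ωB97M-V/def2-TZVP//B3LYP-D3(BJ)/def2-SVP in the gas phase that comes to 23.0 kcal/mol. The enthalpy of activation is the difference in heat content between the saddle point and the starting molecules at a given temperature, with vibrational and thermal motion included. Free energy comes next, and there the calculation arrives at a barrier in free energy (harmonic, 1 atm) above the separated molecules at ωB97M-V/def2-TZVP//B3LYP-D3(BJ)/def2-SVP in the gas phase that comes to 38.3 kcal/mol. A different treatment of the low modes yields a barrier in free energy (low modes after Grimme, 1 atm) above the separated molecules at ωB97M-V/def2-TZVP//B3LYP-D3(BJ)/def2-SVP in the gas phase that comes to 38.5 kcal/mol. The standard state is the last thing to vary. With harmonic modes, that change yields a barrier in free energy (harmonic, 1 M) above the separated molecules at ωB97M-V/def2-TZVP//B3LYP-D3(BJ)/def2-SVP in the gas phase that comes to 36.4 kcal/mol. Both changes at once give a barrier in free energy (low modes after Grimme, 1 M) above the separated molecules at ωB97M-V/def2-TZVP//B3LYP-D3(BJ)/def2-SVP in the gas phase that comes to 36.6 kcal/mol.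

Next comes the starting point of the count. Two partners offer a second zero, and from it the step has a barrier in electronic energy above the complex of the two partners at ωB97M-V/def2-TZVP//B3LYP-D3(BJ)/def2-SVP in the gas phase that comes to 29.8 kcal/mol. How far apart do the two zeros lie? Counted from the complex of the two partners the barrier in electronic energy at B3LYP-D3(BJ)/def2-SVP in the gas phase is 10.1 kcal/mol higher than counted from the separated molecules. The depth of the complex is no sharp number here: in a double-zeta basis close partners borrow each other's basis functions, and that lowers both the complex and the transition state by a few kcal/mol against the separated molecules.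

Where does the step lead? The step shows a -20.3 kcal/mol reaction energy in electronic energy between the minima at the two ends of the path at ωB97M-V/def2-TZVP//B3LYP-D3(BJ)/def2-SVP in the gas phase. The calculation also gives a -12.4 kcal/mol reaction energy in electronic energy between the minima at the two ends of the path at B3LYP-D3(BJ)/def2-SVP in the gas phase.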